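Which bonds change when this ketone meets the ruthenium hydride? Here is the step, from an aminotetralone and a ruthenium hydride complex to the amino alcohol: `C=CCN(C1CCCC1)[C@@H]1CC[C:3](=[O:4])c2ccccc21.[RuH:6]<-1<-2<-3<-4<-5<-6(<-[c]7(C)[cH]5[c]4([cH]1[c]2(C)[cH]37)C)[O]CC[NH:5]6C>>C=CCN(C1CCCC1)[C@@H]1CC[C@H:3]([OH:4])c2ccccc21.[Ru:6]1<-2<-3<-4<-5<-6([O]CC[N:5]1C)<-[c]1([cH]2[c]6(C)[cH]5[c]3(C)[cH]14)C`. In the drawing C3-H6 and O4-H5 form, and Ru6-H6 and N5-H5 break. The step is a transfer of two hydrogens, one from ruthenium and one from nitrogen, to a carbonyl group. To read the metal, note that at the start Ru6 holds mesitylene and an amino alkoxide. The neural network potential OrbMol v2 supplied coordinates and energies. H6 sits on Ru6 and H5 on N5, which also carries a methyl group, and the ligand closes a five-membered ring with Ru6. C3 belongs to a six-membered ring fused to a benzene ring, and that ring also holds the amine with its allyl and cyclopentyl groups. The two molecules lie together as one complex at the start and at the end. This is one step of the cycle, from a complex treated as formed. The aromatic ring on C3 faces the ring ligand of Ru6, and the opposite arrangement was not computed.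

The forecaster was given the structures, the type of step, the method and a remark on the start, and no number. The forecaster pictured the start as a snug pair, with O4 accepting a hydrogen bond from H5 and H6 within reach of C3, and it reasoned that counting from this minimum kept the cost of bringing the partners together out of the barrier. It expected a concerted but uneven transfer, with hydride ahead of proton, and judged H6 strongly hydridic, fed by the electron-rich arene and the alkoxide. It reasoned that conjugation with the fused aromatic ring made C3 somewhat less electrophilic, that a contact between that ring and the mesitylene hydrogens offset part of this, and that the amine substituent lay too remote to matter. It judged that the neutral alkoxide complex had a more hydridic metal than a cationic analogue would, and it settled on a modest barrier. For the end it weighed the lost carbonyl and conjugation against the new bonds to hydrogen, with N5 donating into the electron-short metal, and it expected a mildly uphill step. It therefore placed the saddle point central to slightly late for hydride, with Ru6-H6 stretched only modestly.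

Here is what the calculation found. At the transition state the hydride lies nearer to carbon than to the metal but still bridges both, and the proton is on the move. C3-H6 stands at 1.20 Å at the saddle, and Ru6-H6 is 1.96 Å in the transition structure. At the transition state O4-H5 reads 1.36 Å, and at the saddle point N5-H5 reads 1.16 Å. O4-C3 reads 1.34 Å at the saddle point, and at the saddle point Ru6-N5 stands at 2.11 Å. The angle Ru6-H6-C3 is 156° at the saddle point, and at the transition state the angle N5-H5-O4 comes to 171°. The guess for C3-H6 in the transition state, 1.52 Å, proved 0.32 Å too long, and the guess of 1.73 Å for Ru6-H6 at the transition state proved 0.23 Å too short. No bond lengths are given for the start and the end, as too few were checked. The path runs through to the alcohol, and it is less sure that no ion pair, with the hydride alone moved, lies on the way behind a saddle point of its own.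

OrbMol v2 was fitted to ωB97M-V/def2-TZVPD, and a small network trained at that level on similar steps corrected the electronic energies. Zero-point energy is missing from the electronic energies, and a hydrogen moves in this step. The scale is gas-phase electronic energy, from the first minimum. The step has a barrier of 18.0 kcal/mol. A single conformer and arrangement of the partners was followed, and a lower one may exist. The end lies 7.7 kcal/mol above the start, and the alcohol complex then faces a barrier that comes to 10.3 kcal/mol for the way back. On the barrier the forecaster said 9.0 kcal/mol, which is 9.0 kcal/mol too low, and the guess of 3.0 kcal/mol for end minus start turned out 4.7 kcal/mol too low.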